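I start from the drawn structures. `C1(=O)/C(Oc2c(N1C)cccc2)=C/c1sc(/[CH:5]=[CH:2]/C(N2CCCC2)=O)cc1.[cH:4]1[cH:3][cH:6]o[cH:9]1>>s1c(ccc1/C=C1/C(N(c2c(O1)cccc2)C)=O)[C@@H:5]1[C@H:2]([C@H:6]2O[C@@H:9]1[CH:4]=[CH:3]2)C(=O)N1CCCC1`. On the left stand the substrate and the furan. The substrate has an alkene between C5 and C2. C5 is bonded to the thiophene ring. C2 carries the pyrrolidine amide. In the furan, C6 and C9 are the carbons bonded to oxygen, and C3 and C4 lie between them. On the right, new bonds join C5 to C9 and C2 to C6. C5-C2 becomes a single bond. C4-C3 rises to a double bond. C9-C4 and C3-C6 drop to single bonds. In the product the oxygen bridges C6 and C9. I commit to that reading.

Read left to right, the step is a Diels-Alder reaction.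

Now the forecast. The forecaster had the drawings, the bonds that change, the method and the questions, but no number. The forecaster reasoned that furan would be a poor diene because it would give up aromatic stabilisation. It reasoned that the alkene would lose conjugation with the thiophene ring and the amide. The forecaster judged that the pyrrolidine amide would be a weak acceptor. The forecaster argued that the extended system would lower the acceptor orbital. It argued that dispersion attraction would offset part of the cost. The forecaster concluded that these costs and gains would come to one definite barrier.

Then the two forming bonds. The forecaster reasoned that the amide would favour attack at C5. It argued that attack at C2 would place negative charge on C5, next to the thiophene. It reasoned that this charge could spread through the ring to the lactam carbonyl. The forecaster judged that this extended acceptor would outweigh the weak amide. The forecaster expected C2-C6 to be the shorter forming bond and C5-C9 the longer one.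

I turn to the calculation. Both geometries and energies are those of OrbMol v2, a neural network potential. The potential stands in for ωB97M-V/def2-TZVPD. A small network trained on similar steps at the potential's target DFT level corrected geometries and energies alike. The measure is gas-phase electronic energy, from the separated molecules.

The height comes first. The calculation gives a 22.0 kcal/mol barrier. The blind forecast of 22.0 kcal/mol for the barrier came out right to the printed digit. The barrier is that of a single starting conformer.

I commit to that and go on to the balance of the step. Next comes a reaction energy of -8.9 kcal/mol between the separate, relaxed molecules of both sides.

Now the bonds themselves. The charges and the Wiberg bond orders are from GFN2-xTB. For the new bonds I have a C5-C9 bond order of 0.36 at the saddle and a C2-C6 bond order of 0.37. The alkene bond shows a C5-C2 bond order of 1.39. In the furan ring I read a C9-C4 bond order of 1.30, a C4-C3 bond order of 1.56 and a C3-C6 bond order of 1.30.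

What about the two molecules as wholes? The furan has given up electron density at the transition state. The substrate has taken up electron density at the transition state.

Lengths remain. For scale I note a C5-C9 distance of 1.57 Å at the path's product end and C2-C6 measuring 1.57 Å at the product end.

Against those I set the saddle point. The optimised structure has C5-C9 measuring 2.09 Å in the transition state. The guess of 2.36 Å for C5-C9 ended up 0.27 Å too long.

One bond is left. The calculation shows C2-C6 at 2.12 Å at the transition state. The forecast of 2.08 Å for C2-C6 turned out 0.04 Å too short. The carbonyl group on the alkene lies away from the diene (exo), and the other approach is not told here.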